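Can you take me through how this chlorinated four-membered ring ketone opens, and what separates the E-alkene path from the Z-alkene path?

Gladly, and we begin with what the two paths share. Each starts from a ring of four carbons that holds a ketone, a carbon-carbon double bond with a methoxy group attached to one end, and a carbon bearing both a chlorine and a hydrogen. The E-alkene path starts from `COC1=CC(=O)[C@@H]1Cl` and the Z-alkene path from `COC1=CC(=O)[C@H]1Cl`: the same atoms and the same connections, with the stereo mark at the chlorine-bearing carbon reversed. These are mirror images, and the hand drawn is arbitrary: either enantiomer can take either path.

Here is the full change for the E-alkene path, with labels on the reacting atoms: `CO[C:6]1=[CH:2][C:3](=O)[C@@H:8]1Cl>>CO/[C:6]([CH:2]=[C:3]=O)=[CH:8]/Cl`. The labels mean the same on the Z-alkene path: `CO[C:6]1=[CH:2][C:3](=O)[C@H:8]1Cl>>CO/[C:6]([CH:2]=[C:3]=O)=[CH:8]\Cl`. Read them off the ring. C3 is the carbonyl carbon, C2 is its neighbour with one hydrogen, C6 carries the methoxy group and C8 carries the chlorine. C6 is joined to C8, and the link between C8 and C3 closes the ring.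

Now the bond changes, which are the same on both paths. C3-C8 breaks, and it is the only bond that breaks. C3-C2 rises to a double bond, and C6-C8 rises to a double bond. C2-C6 drops to a single bond. The oxygen stays on C3, leaving two double bonds in a row along C2, C3 and the oxygen.

The paths part at the new alkene. In `CO/[C:6]([CH:2]=[C:3]=O)=[CH:8]/Cl`, the E-alkene, the chlorine on C8 and the methoxy group on C6 stand on opposite sides of C6-C8. In `CO/C(C=C=O)=C\Cl`, the Z-alkene, they stand on the same side. That is the whole fork: one list of bonds, two names.

What is open, then? Where does each transition state stand between ring and open chain? How high is each barrier? How do the two open products compare? And do the two ends of the breaking bond carry different charges on the two paths?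

Take the progress of the bonds to begin with. The bond orders are of Wiberg's kind, in the IAO basis and the charges are IAO charges, at B3LYP-D3(BJ)/def2-SVP. Where does the saddle point stand on the E-alkene path and on the Z-alkene path? The transition state is late in both paths.

Next, the heights of those saddle points. The level is ωB97M-V/def2-TZVP//B3LYP-D3(BJ)/def2-SVP in the gas phase and the energies are given in electronic energy, unless something else is named; a barrier is counted from the reactant at its lowest located minimum. Setting the two paths side by side, from the Z-alkene path to the E-alkene path the barrier in electronic energy above the reactant at its lowest located minimum at ωB97M-V/def2-TZVP//B3LYP-D3(BJ)/def2-SVP in the gas phase goes up by 7.3 kcal/mol, from 25.5 kcal/mol to 32.8 kcal/mol. The Z-alkene path is favoured over the E-alkene path, of the paths computed.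

How do the two open products stand against the ring? The reaction energy in electronic energy between the separate, relaxed molecules of the two sides at ωB97M-V/def2-TZVP//B3LYP-D3(BJ)/def2-SVP in the gas phase on the E-alkene path, 3.2 kcal/mol, is lower than that on the Z-alkene path, 8.2 kcal/mol.

Now look at the two transition states themselves. C3 and C8 are the two ends of the bond that breaks, and each can be compared across the paths. Start with the carbonyl carbon. The charge on C3 at the Z-alkene transition state, 0.40 e, is more negative than that at the E-alkene transition state, 0.43 e. Then turn to the carbon that carries the chlorine. The charge on C8 at the Z-alkene transition state, -0.28 e, and that at the E-alkene transition state, -0.29 e, are about the same.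

To close, look at the calculation that supplied the geometries, where the barrier in electronic energy above the reactant at its lowest located minimum at B3LYP-D3(BJ)/def2-SVP in the gas phase on the Z-alkene path, 22.1 kcal/mol, is lower than that on the E-alkene path, 29.8 kcal/mol.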